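Which bonds have to be made and broken in `N#CC[CH:6]=[CH2:1].Fc1cc(F)cc([C:9](=[O:4])[O:5][OH:8])c1>>N#CC[C@H:6]1[CH2:1][O:8]1.Fc1cc(F)cc([C:9]([OH:4])=[O:5])c1`? C1-O8, C6-O8 and H8-O4 are new bonds, while O8-H8 and O8-O5 break. C1-C6 drops to a single bond, C9-O4 drops to a single bond, and O5-C9 gains double-bond character. The oxygen O8 passes from the peracid to C1 and C6, and H8 passes from O8 to O4. The product `N#CC[C@H:6]1[CH2:1][O:8]1` has a three-membered ring. In `[O:5]=[C:9]([OH:4])c1cc(F)cc(F)c1`, the former H8 stands on O4.

As drawn, from left to right, this step is an epoxidation of an alkene by a peracid (the Prilezhaev reaction).

At which level was the path located? The saddle point and the minima on both sides were optimised at B3LYP-D3(BJ)/def2-SVP in gas phase. Each further level in this account is a single point on those structures, with no new optimisation.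

So one saddle point stands at several levels. How far does its barrier differ from one level to another, which way does each shift go, and how high is the barrier at each level? And what becomes of the reaction energy? For the energies that follow, the level is B3LYP-D3(BJ)/def2-SVP in the gas phase, the energies are given in electronic energy and a barrier is counted from the separated molecules, unless something else is named.

What does the dispersion term alone do to the barrier? At B3LYP-D3(BJ)/def2-SVP, in electronic energy, the D3(BJ) dispersion term lowers the barrier, counted from the separated molecules, by 3.2 kcal/mol.

What do the three other levels do to it? For the next level in line, from B3LYP-D3(BJ)/def2-SVP to PBE0-D3(BJ)/def2-TZVP//B3LYP-D3(BJ)/def2-SVP the barrier, counted from the separated molecules, rises by 4.5 kcal/mol; both barriers are in electronic energy in the gas phase. For the level after that, from B3LYP-D3(BJ)/def2-SVP to M06-2X/def2-TZVP//B3LYP-D3(BJ)/def2-SVP the barrier, counted from the separated molecules, rises by 15.0 kcal/mol; both barriers are in electronic energy in the gas phase. For the remaining level, from B3LYP-D3(BJ)/def2-SVP to ωB97M-V/def2-TZVP//B3LYP-D3(BJ)/def2-SVP the barrier, counted from the separated molecules, rises by 10.7 kcal/mol; both barriers are in electronic energy in the gas phase.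

With the shifts told, how high is the barrier itself at each level? The calculation gives the level of the optimisation a barrier of 13.9 kcal/mol in electronic energy above the separated molecules at B3LYP-D3(BJ)/def2-SVP in the gas phase. Its counterpart with the dispersion term removed carries a barrier of 17.1 kcal/mol in electronic energy above the separated molecules at B3LYP/def2-SVP//B3LYP-D3(BJ)/def2-SVP in the gas phase. In the same order as the shifts, the next single point has a barrier of 18.4 kcal/mol in electronic energy above the separated molecules at PBE0-D3(BJ)/def2-TZVP//B3LYP-D3(BJ)/def2-SVP in the gas phase. After it comes a barrier of 28.9 kcal/mol in electronic energy above the separated molecules at M06-2X/def2-TZVP//B3LYP-D3(BJ)/def2-SVP in the gas phase. The last of the single points has a barrier of 24.6 kcal/mol in electronic energy above the separated molecules at ωB97M-V/def2-TZVP//B3LYP-D3(BJ)/def2-SVP in the gas phase.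

What of the two sides of the step, each as separate molecules? The level of the optimisation has a -48.9 kcal/mol reaction energy in electronic energy between the separate, relaxed molecules of the two sides at B3LYP-D3(BJ)/def2-SVP in the gas phase. Its counterpart with the dispersion term removed has a -49.4 kcal/mol reaction energy in electronic energy between the separate, relaxed molecules of the two sides at B3LYP/def2-SVP//B3LYP-D3(BJ)/def2-SVP in the gas phase. The next single point has a -51.6 kcal/mol reaction energy in electronic energy between the separate, relaxed molecules of the two sides at PBE0-D3(BJ)/def2-TZVP//B3LYP-D3(BJ)/def2-SVP in the gas phase. After it comes a -53.8 kcal/mol reaction energy in electronic energy between the separate, relaxed molecules of the two sides at M06-2X/def2-TZVP//B3LYP-D3(BJ)/def2-SVP in the gas phase. The last of the single points has a -50.3 kcal/mol reaction energy in electronic energy between the separate, relaxed molecules of the two sides at ωB97M-V/def2-TZVP//B3LYP-D3(BJ)/def2-SVP in the gas phase.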